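In `COC/[N:3]=[C:5](\C)[N:8](C)[C:1](C)=O>>COC[N:3](/[C:5](C)=[N:8]/C)[C:1](C)=O`, the bond to be made is C1-N3 and the bond to be broken is C1-N8.

As drawn, from left to right, this step is a 1,3-shift of an acyl group between the two nitrogens of an amidine.

What does the reactant hold at its centre? Its core is the chain of N3, C5 and N8. N3 is joined to C5 by a double bond and bears a methoxymethyl group through that group's methylene carbon. C5 bears a methyl group and is joined to N8 by a single bond. N8 has three bonds: to C5, to a methyl group and to C1. C1 is the carbonyl carbon of an acetyl group, with its own methyl group and its doubly bonded oxygen.

Which atom receives the acetyl group? It is N3, the nitrogen that carries the methoxymethyl group. The methyl group and the oxygen on C1 stay on C1 as the group passes from one nitrogen to the other.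

What becomes of the bonds on either side of C5? N8-C5 rises to a double bond, and C5-N3 drops to a single bond.

What does each reacting atom bear in the product? N3 bears the methoxymethyl group, C1 and C5, all through single bonds. N8 bears its methyl group and the double bond to C5. C5 still bears its methyl group.

Does either structure hold a ring or a formal charge? As drawn, both are open-chain and neutral.

Counted from the reactant at its lowest located minimum: electronic energies, gas phase, geometries from B3LYP-D3(BJ)/def2-SVP throughout.

This step's barrier reads 26.9 kcal/mol at B3LYP-D3(BJ)/def2-SVP and 28.4 kcal/mol at B3LYP-D3(BJ)/def2-TZVP, a move by +1.5 kcal/mol.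

Of its class 59 steps are computed alike: for them that move has a median of +0.2 kcal/mol, and eight of ten lie between -0.4 kcal/mol and +1.0 kcal/mol: this step lies over the upper end of that span.

A small median move, +0.2 kcal/mol: what counts on a next step of this class computed alike is the allowance, 0.8 kcal/mol around the barrier at B3LYP-D3(BJ)/def2-SVP with the median added: it held in eight of ten or more of these steps.

This step's own sum, 27.1 kcal/mol, misses its barrier at B3LYP-D3(BJ)/def2-TZVP by 1.3 kcal/mol: more than the allowance; taken as it is, the barrier at B3LYP-D3(BJ)/def2-SVP misses that at B3LYP-D3(BJ)/def2-TZVP by 1.5 kcal/mol; this step is itself among the 59 steps counted.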